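The question is how far the barrier of one reaction step differs from level to level when the structures stay the same.

In `CO[C:4]([CH:1]=[CH2:6])=[CH2:9].C[C:5](C(=O)C(F)(F)F)=[CH2:2]>>CO[C:4]1=[CH:1][CH2:6][CH2:2][C@@:5](C)(C(=O)C(F)(F)F)[CH2:9]1`, C4 carries a methoxy group and stands between C1 and the methylene end C9, and C1 is double-bonded to the methylene end C6. In the other molecule, C5 carries a methyl group and the trifluoroacetyl group, and its double bond runs to the methylene end C2. Two bonds form, C6-C2 and C9-C5. C1-C4 rises to a double bond. C6-C1 drops to a single bond, C4-C9 drops to a single bond, and C2-C5 drops to a single bond. The product as drawn is a six-membered ring in which the methoxy group remains on C4, and C5 holds both the methyl group and the trifluoroacetyl group. The step drawn here, read from left to right, is a Diels-Alder reaction.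

At the saddle point the reacting atoms form a ring of six atoms, and the shape is endo, with the carbonyl of the trifluoroacetyl group s-cis to the reacting C2-C5 double bond. The saddle point and the minima on both sides were optimised at B3LYP-D3(BJ)/def2-SVP. Every other level in this answer is a single point on those geometries. What does going to each of those levels do to the barrier? How high does the barrier then stand at each level, and what reaction energy belongs to each? Unless the sentence names something else, read every energy as electronic energy at B3LYP-D3(BJ)/def2-SVP in the gas phase and every barrier as measured from the separated molecules.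

The shifts come before the barriers themselves. For the first single-point level, with B3LYP-D3(BJ)/def2-SVP as the reference, B3LYP-D3(BJ)/def2-TZVP//B3LYP-D3(BJ)/def2-SVP gives a barrier, counted from the separated molecules, that is 5.6 kcal/mol higher, in electronic energy in the gas phase. For the second, with B3LYP-D3(BJ)/def2-SVP as the reference, M06-2X/def2-TZVP//B3LYP-D3(BJ)/def2-SVP gives a barrier, counted from the separated molecules, that is 8.4 kcal/mol higher, in electronic energy in the gas phase. For the third, with B3LYP-D3(BJ)/def2-SVP as the reference, PBE0-D3(BJ)/def2-SVP//B3LYP-D3(BJ)/def2-SVP gives a barrier, counted from the separated molecules, that is 1.5 kcal/mol lower, in electronic energy in the gas phase. For the fourth, with B3LYP-D3(BJ)/def2-SVP as the reference, PBE0-D3(BJ)/def2-TZVP//B3LYP-D3(BJ)/def2-SVP gives a barrier, counted from the separated molecules, that is 2.8 kcal/mol higher, in electronic energy in the gas phase.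

Now the barriers themselves, in the same order of levels, with the geometry's own level in front. Level after level on the same structures (the saddle point and the minima on both sides, from B3LYP-D3(BJ)/def2-SVP), the barrier in electronic energy above the separated molecules in the gas phase reads 7.9 kcal/mol at B3LYP-D3(BJ)/def2-SVP, 13.5 kcal/mol at B3LYP-D3(BJ)/def2-TZVP, 16.3 kcal/mol at M06-2X/def2-TZVP, 6.4 kcal/mol at PBE0-D3(BJ)/def2-SVP and 10.7 kcal/mol at PBE0-D3(BJ)/def2-TZVP.

Now the reaction energies, in that order again. For the step from `C=CC(=C)OC` and `C=C(C)C(=O)C(F)(F)F` to `COC1=CCC[C@@](C)(C(=O)C(F)(F)F)C1`, the calculation gives a reaction energy that comes to -44.0 kcal/mol in electronic energy between the separate, relaxed molecules of the two sides at B3LYP-D3(BJ)/def2-SVP in the gas phase. Then comes a reaction energy that comes to -35.0 kcal/mol in electronic energy between the separate, relaxed molecules of the two sides at B3LYP-D3(BJ)/def2-TZVP//B3LYP-D3(BJ)/def2-SVP in the gas phase. The next single point brings a reaction energy that comes to -42.4 kcal/mol in electronic energy between the separate, relaxed molecules of the two sides at M06-2X/def2-TZVP//B3LYP-D3(BJ)/def2-SVP in the gas phase. After that stands a reaction energy that comes to -54.2 kcal/mol in electronic energy between the separate, relaxed molecules of the two sides at PBE0-D3(BJ)/def2-SVP//B3LYP-D3(BJ)/def2-SVP in the gas phase. The last of the single points yields a reaction energy that comes to -46.7 kcal/mol in electronic energy between the separate, relaxed molecules of the two sides at PBE0-D3(BJ)/def2-TZVP//B3LYP-D3(BJ)/def2-SVP in the gas phase.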